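The bonds that have to break in `COC(=O)[C:4]1=[C:11](C(F)F)[C@@H:9]2[CH:5]=[CH:3][C@H:1]1[CH2:8][CH2:6]2>>COC(=O)[c:4]1[c:11](C(F)F)[cH:9][cH:5][cH:3][cH:1]1.[CH2:8]=[CH2:6]` are C9-C6 and C1-C8, and no pair of atoms unbonded in the reactant is joined on the product side. As drawn, from left to right, this step is a retro-Diels-Alder loss of an alkene from a bicyclooctadiene to an arene. The reactant, `COC(=O)[C:4]1=[C:11](C(F)F)[C@@H:9]2[CH:5]=[CH:3][C@H:1]1[CH2:8][CH2:6]2`, is a bicyclic diene with C1 and C9 as its bridgehead carbons. Three bridges span these two atoms: the saturated two-carbon bridge of C8 and C6, the unsubstituted alkene of C3 and C5, and the substituted alkene of C4 and C11. C4 carries the methyl ester group and C11 the difluoromethyl group, while C1 and C9 each carry one hydrogen. C9 and C1 are drawn as stereocentres in the reactant and carry no stereo mark in the product. Each bond to be broken joins a bridgehead to a methylene end of the saturated bridge. The product side holds two molecules. One is `COC(=O)[c:4]1[cH:1][cH:3][cH:5][cH:9][c:11]1C(F)F`, a benzene ring of six carbons with the ester group and the difluoromethyl group on neighbouring positions. The other is ethene, `[CH2:8]=[CH2:6]`, built from C8 and C6, and C8-C6 rises to a double bond. C9-C11, C9-C5, C4-C1 and C1-C3, drawn single in the reactant, gain double-bond character. C11-C4 and C3-C5, the two double bonds of the reactant, become bonds of the benzene ring. Each reaction energy is the difference between the separate, relaxed molecules of the two sides: what the product side has, less what the reactant side has; in this class one molecule becomes two; the level is B3LYP-D3(BJ)/def2-SVP in the gas phase, for geometries and harmonic frequencies too; each species counts as an ideal gas at 1 atm, 298.15 K. In electronic energy the reaction energy is 2.5 kcal/mol, in free energy -13.8 kcal/mol: this step's correction comes to -16.3 kcal/mol. By itself the entropy term is -13.0 kcal/mol: each of the two products has translation and rotation of its own, where the one reactant had a single share; the rest of the correction, -3.3 kcal/mol, is zero-point energy and thermal enthalpy. Over 8,144 computed steps of every class in which one molecule becomes two (up to 24 non-hydrogen atoms), the corrections have their median at -15.1 kcal/mol; -17.1 kcal/mol to -13.3 kcal/mol holds four in five; for a similar step of a class not counted here: take 15.1 kcal/mol off its electronic reaction energy; margin 2.0 kcal/mol. That margin comes from the steps counted, most of which lose a small molecule, and does not hold for every class: many steps that split a molecule take off about 18 kcal/mol. Counting this class alone, 149 steps give a median correction of -16.5 kcal/mol, four in five between -17.0 kcal/mol and -15.8 kcal/mol; this step lies inside that range. Knowing the class sharpens the estimate: take 16.5 kcal/mol off the electronic reaction energy of a further step to reach the one in free energy, margin 0.7 kcal/mol, as far as that range reaches from the median; a margin here is on the correction alone, not on the reaction energy's own accuracy. The coarser rule, worked on this step, gives -12.6 kcal/mol where the calculation has -13.8 kcal/mol: 1.2 kcal/mol apart, inside the coarser rule's margin of 2.0 kcal/mol. By the class's median, 2.5 kcal/mol less 16.5 kcal/mol, the estimate for this step is -14.0 kcal/mol: a gap of 0.2 kcal/mol to the computed -13.8 kcal/mol, inside the class's margin of 0.7 kcal/mol; on this step the class's rule is the closer of the two.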